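`COC(OC)[C:8]1=[CH:3][C:2](=O)[C@H:4]1C`

The two reactions differ in one group, the one on C8: a dimethoxymethyl group in one member, a pentafluorophenyl group in the other. In the dimethoxymethyl member C8 carries a saturated carbon with two methoxy groups on it; in the pentafluorophenyl member it carries a carbon of the fluorinated ring. Each reactant is a four-membered ring ketone with one methyl group on the ring. The dimethoxymethyl member reacts as drawn in `COC(OC)[C:8]1=[CH:3][C:2](=O)[C@H:4]1C>>COC(OC)/[C:8]([CH:3]=[C:2]=O)=[CH:4]/C`, and the pentafluorophenyl member as drawn in `C[C@@H:4]1[C:2](=O)[CH:3]=[C:8]1c1c(F)c(F)c(F)c(F)c1F>>C/[CH:4]=[C:8](/c1c(F)c(F)c(F)c(F)c1F)[CH:3]=[C:2]=O`.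

Read from the drawing, one bond breaks: C2-C4, the ring bond between the carbonyl carbon C2 and the methyl-bearing carbon C4. The ring opens there. C2-C3 rises to a double bond, C8-C4 rises to a double bond, and C3-C8 drops to a single bond. The varied group stands on neither end of the breaking bond. It sits on C8, the neighbour of C4, and C8 loses no bond to either ring partner as drawn.

That position leaves three questions open. How high is the barrier to this opening in each member? How far has C2-C4 come at each transition state, and what charge sits on C2 and C4 there? And where, relative to its reactant, does each opening end?

The setting, unless another is named: electronic energy, ωB97M-V/def2-TZVP//B3LYP-D3(BJ)/def2-SVP, the gas phase; a barrier is measured from the reactant at its lowest located minimum. In the calculation, going from the pentafluorophenyl member to the dimethoxymethyl member lowers the barrier in electronic energy above the reactant at its lowest located minimum at ωB97M-V/def2-TZVP//B3LYP-D3(BJ)/def2-SVP in the gas phase by 2.1 kcal/mol, from 33.7 kcal/mol to 31.6 kcal/mol.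

Turning to the two saddle points, the bond to look at is the breaking one, C2-C4, and with it the atoms at its two ends. The charges are IAO charges and the bond orders are of Wiberg's kind, in the IAO basis, at B3LYP-D3(BJ)/def2-SVP. Set side by side, the two members are about the same in the share of its change in bond order that C2-C4 has made, the charge on C2 and the charge on C4, all at the transition state.

What remains is the other end of the path, the open-chain products. As for where each opening ends, the reaction energy in electronic energy between the reactant and the product, each at its lowest located minimum at ωB97M-V/def2-TZVP//B3LYP-D3(BJ)/def2-SVP in the gas phase for the pentafluorophenyl member, 1.3 kcal/mol, is higher than that for the dimethoxymethyl member, -3.1 kcal/mol.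

And how does the pair of barriers look with the functional used for the geometries? For that pair, the barrier in electronic energy above the reactant at its lowest located minimum at B3LYP-D3(BJ)/def2-SVP in the gas phase for the dimethoxymethyl member, 28.5 kcal/mol, is lower than that for the pentafluorophenyl member, 30.7 kcal/mol.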